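I start where the forecaster started. It could see the structures and the list of bonds that change. It could see no number of the calculation.

The step as drawn is `C/[C:2](C1CC1)=[S+:4]\[O-:1].N#C[C:5]#[C:6]C#N>>C[C@:2]1(C2CC2)[S:4][O:1][C:6](C#N)=[C:5]1C#N`. The step drawn here, read from left to right, is a 1,3-dipolar cycloaddition of a sulfine (a thiocarbonyl oxide) to an alkyne. Partner A is `C/[C:2](=[S+:4]\[O-:1])C1CC1`, which bears O1, C2 and S4, and partner B is `N#C[C:5]#[C:6]C#N`, which bears C5 and C6.

I read the drawing. C2 carries a methyl group and a cyclopropyl group. S4 stands between C2 and O1, with a formal plus on sulfur and a formal minus on oxygen. C5 and C6 are the alkyne carbons, and each bears a cyano group. Two bonds form, C2-C5 and O1-C6. That closes a ring of five atoms: C2, S4, O1, C6 and C5.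

Now the forecast. The forecaster reasoned that the methyl and cyclopropyl groups push electron density toward C2. It concluded, probably mistakenly, that C2 should be the nucleophilic end of the dipole; in a sulfine that end is usually the oxygen. On its premise about C2, the forecaster thought the oxygen on the cationic sulfur would be the less reactive end. It expected the two cyano groups to strip the alkyne of electron density. It reasoned that donation from C2 into the alkyne should lead the bond making. The forecaster expected C2-C5 to be the shorter contact at the saddle point and O1-C6 the longer one. It expected the complementary polarisation to keep the barrier down. The forecaster judged that a strongly exothermic step with long forming bonds should have an early transition state.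

Now I open the calculation. Geometry comes before energy. The saddle point has a single imaginary frequency of 422i cm-1.

I take the carbon-carbon contact. The optimised structure has C2-C5 measuring 2.61 Å at the transition state. The forecast of 2.22 Å for C2-C5 came out 0.39 Å too short.

Now the carbon-oxygen contact. The same structure has O1-C6 measuring 1.79 Å. The forecast of 2.48 Å for O1-C6 came out 0.69 Å too long.

For scale, the finished ring has C2-C5 measuring 1.53 Å at the product end of the path and O1-C6 measuring 1.35 Å.

How far have the bonds come? The charges are IAO charges and the bond orders are of Wiberg's kind, in the IAO basis, at B3LYP-D3(BJ)/def2-SVP. C2-C5 stands at 18% of its change in bond order at the transition state, and O1-C6 stands at 43% of its change in bond order. On average the two forming bonds stand at 31% of their change in bond order. In bond orders, the saddle point carries C2-C5 with a bond order of 0.18 and O1-C6 with a bond order of 0.48. The three bonds already present in the partners appear as C2-S4 with a bond order of 1.34, C5-C6 with a bond order of 2.12 and S4-O1 with a bond order of 1.05. As for the look of the saddle point, the blind forecast that the transition state would be early holds: this is an early transition state.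

Which orbitals face each other? The calculation places the HOMO of partner A at -6.3 eV at B3LYP-D3(BJ)/def2-SVP and the LUMO of partner B at -3.3 eV at B3LYP-D3(BJ)/def2-SVP. The opposite pairing has the HOMO of partner B at -9.1 eV at B3LYP-D3(BJ)/def2-SVP and the LUMO of partner A at -1.8 eV at B3LYP-D3(BJ)/def2-SVP. The gap from the HOMO of partner A to the LUMO of partner B at B3LYP-D3(BJ)/def2-SVP, 3.0 eV, is smaller than the gap from the HOMO of partner B to the LUMO of partner A at B3LYP-D3(BJ)/def2-SVP, 7.3 eV.

Where does the charge go? Partner A has given up 0.27 e of charge at the transition state, and partner B has taken up 0.27 e of charge at the transition state.

Now I need energies. Unless something else is named, an energy here is an electronic energy at ωB97M-V/def2-TZVP on geometries from B3LYP-D3(BJ)/def2-SVP in the gas phase, and a barrier is counted from the complex of the two partners.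

Shape costs come next. The first partner asks for 12.1 kcal/mol of electronic energy to distort partner A into its transition-state shape at B3LYP-D3(BJ)/def2-SVP in the gas phase. The second asks for 14.9 kcal/mol of electronic energy to distort partner B into its transition-state shape at B3LYP-D3(BJ)/def2-SVP in the gas phase. Against those costs stands an electronic interaction energy of -21.0 kcal/mol between the two distorted partners at the transition state at B3LYP-D3(BJ)/def2-SVP in the gas phase.

I look at the two ends of the path. The step closes with a reaction energy in electronic energy between the minima at the two ends of the path at ωB97M-V/def2-TZVP//B3LYP-D3(BJ)/def2-SVP in the gas phase that comes to -47.0 kcal/mol.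

Last, the climb. One figure for it is a 6.1 kcal/mol barrier in electronic energy above the separated molecules at B3LYP-D3(BJ)/def2-SVP in the gas phase. From the complex, the calculation gives a 20.6 kcal/mol barrier in electronic energy above the complex of the two partners at ωB97M-V/def2-TZVP//B3LYP-D3(BJ)/def2-SVP in the gas phase. The blind forecast of 14.0 kcal/mol for the barrier in electronic energy above the complex of the two partners at ωB97M-V/def2-TZVP//B3LYP-D3(BJ)/def2-SVP in the gas phase came out 6.6 kcal/mol too low.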